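In `O=C1CC[N+:9](=[CH2:1])[N-:4]1.CN(C)[CH:2]=[CH2:5]>>CN(C)[C@@H:2]1[CH2:1][N:9]2CCC(=O)[N:4]2[CH2:5]1` the bonds to be made are C1-C2 and N4-C5. No bond breaks as drawn, but C1-N9 drops to a single bond and C2-C5 drops to a single bond. The step drawn here, read from left to right, is a 1,3-dipolar cycloaddition of an azomethine imine to an alkene. The left-hand partner `[CH2:1]=[N+:9]1CCC(=O)[N-:4]1` is a five-membered ring in which N4 is bonded to N9, with the formal positive charge on N9, the formal negative charge on N4, a carbonyl group attached to N4 and a methylene end, C1, on N9. The alkene `[CH2:5]=[CH:2]N(C)C` carries the dimethylamino group on C2, and C5 is its methylene end. In the product `CN(C)[C@@H:2]1[CH2:1][N:9]2CCC(=O)[N:4]2[CH2:5]1` a new five-membered ring runs through C2, C1, N9, N4 and C5, and it shares N4 and N9 with the old ring.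

The saddle point between these structures has the endo shape. It and the minima on both sides were optimised at B3LYP-D3(BJ)/def2-SVP in the gas phase, and every other level discussed here is a single point on those geometries. How high is the barrier at the level of the optimisation, how much energy separates the two sides, and how far do these numbers differ from level to level? Barriers are counted from the separated molecules; unless something else is named they are given in electronic energy, in the gas phase, at B3LYP-D3(BJ)/def2-SVP.

The starting figure is a 12.9 kcal/mol barrier at B3LYP-D3(BJ)/def2-SVP in the gas phase, in electronic energy, above the separated molecules. Beside it stands a -35.3 kcal/mol reaction energy at B3LYP-D3(BJ)/def2-SVP in the gas phase, in electronic energy, between the separate, relaxed molecules of the two sides.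

The first single point varies the basis set and gives a 17.9 kcal/mol barrier at B3LYP-D3(BJ)/def2-TZVP//B3LYP-D3(BJ)/def2-SVP in the gas phase, in electronic energy, above the separated molecules. As for the shift, from B3LYP-D3(BJ)/def2-SVP to B3LYP-D3(BJ)/def2-TZVP//B3LYP-D3(BJ)/def2-SVP the barrier, counted from the separated molecules, rises by 5.0 kcal/mol; both barriers are in electronic energy in the gas phase. The two sides are then separated by a -26.9 kcal/mol reaction energy at B3LYP-D3(BJ)/def2-TZVP//B3LYP-D3(BJ)/def2-SVP in the gas phase, in electronic energy, between the separate, relaxed molecules of the two sides.

Next comes a 21.1 kcal/mol barrier at B3LYP/6-31G(d)//B3LYP-D3(BJ)/def2-SVP in the gas phase, in electronic energy, above the separated molecules. Here from B3LYP-D3(BJ)/def2-SVP to B3LYP/6-31G(d)//B3LYP-D3(BJ)/def2-SVP the barrier, counted from the separated molecules, rises by 8.2 kcal/mol; both barriers are in electronic energy in the gas phase. The companion figure is a -27.8 kcal/mol reaction energy at B3LYP/6-31G(d)//B3LYP-D3(BJ)/def2-SVP in the gas phase, in electronic energy, between the separate, relaxed molecules of the two sides.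

Two further functionals share the basis set of the first single point. One of them yields an 18.6 kcal/mol barrier at M06-2X/def2-TZVP//B3LYP-D3(BJ)/def2-SVP in the gas phase, in electronic energy, above the separated molecules, and from B3LYP-D3(BJ)/def2-SVP to M06-2X/def2-TZVP//B3LYP-D3(BJ)/def2-SVP the barrier, counted from the separated molecules, rises by 5.7 kcal/mol; both barriers are in electronic energy in the gas phase. Its companion figure is a -35.5 kcal/mol reaction energy at M06-2X/def2-TZVP//B3LYP-D3(BJ)/def2-SVP in the gas phase, in electronic energy, between the separate, relaxed molecules of the two sides. The other yields a 17.1 kcal/mol barrier at ωB97M-V/def2-TZVP//B3LYP-D3(BJ)/def2-SVP in the gas phase, in electronic energy, above the separated molecules, and from B3LYP-D3(BJ)/def2-SVP to ωB97M-V/def2-TZVP//B3LYP-D3(BJ)/def2-SVP the barrier, counted from the separated molecules, rises by 4.2 kcal/mol; both barriers are in electronic energy in the gas phase. For the two sides it has a -38.7 kcal/mol reaction energy at ωB97M-V/def2-TZVP//B3LYP-D3(BJ)/def2-SVP in the gas phase, in electronic energy, between the separate, relaxed molecules of the two sides.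

The last level keeps the basis set of the optimisation and uses another functional. The single point there gives a 14.4 kcal/mol barrier at ωB97X-D/def2-SVP//B3LYP-D3(BJ)/def2-SVP in the gas phase, in electronic energy, above the separated molecules, and from B3LYP-D3(BJ)/def2-SVP to ωB97X-D/def2-SVP//B3LYP-D3(BJ)/def2-SVP the barrier, counted from the separated molecules, rises by 1.5 kcal/mol; both barriers are in electronic energy in the gas phase. Its companion figure is a -44.7 kcal/mol reaction energy at ωB97X-D/def2-SVP//B3LYP-D3(BJ)/def2-SVP in the gas phase, in electronic energy, between the separate, relaxed molecules of the two sides.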